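`[CH:9]#[N+:7][CH2-:3].CN(C)C(=O)[CH:5]=[CH2:8]`

Read from the structures, the three-atom partner has N7 in the middle, with a formal positive charge, and two carbon ends: C9 carries one hydrogen, and C3, a methylene carbon, carries the formal negative charge. Neither end bears any other substituent. The alkene partner is unsymmetrical. C5 carries one hydrogen and the carbonyl carbon of the dimethylamide group, which places that group directly on a reacting atom, while C8 is a bare methylene end. The amide nitrogen, with its two methyl groups, stands two bonds away from C5. The reaction as drawn is `[CH:9]#[N+:7][CH2-:3].CN(C)C(=O)[CH:5]=[CH2:8]>>CN(C)C(=O)[C@H:5]1[CH:9]=[N:7][CH2:3][CH2:8]1`. The step drawn here, read from left to right, is a 1,3-dipolar cycloaddition of a nitrile ylide to an alkene. Two bonds form, C9-C5 and C3-C8, while C5-C8 drops to a single bond and C9-N7 drops from a triple to a double bond. Each end of the three-atom partner is joined to one end of the alkene: C9 to the substituted carbon C5, and C3 to the methylene carbon C8. The product is a five-membered ring with one nitrogen atom and one carbon-nitrogen double bond. This ring holds one stereocentre, the carbon that bears the amide group.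

The path can now be followed from the reactant end. The level is B3LYP-D3(BJ)/def2-SVP in the gas phase, the energies are given in electronic energy and a barrier is counted from the complex of the two partners, unless something else is named. Bond orders are Wiberg bond orders in the IAO basis. C9-C5 and C3-C8 are the two distances to read, each with its bond order. 25% of the way along the stretch of the path in which the bonds change, the electronic energy at B3LYP-D3(BJ)/def2-SVP in the gas phase lies 6.7 kcal/mol above the complex of the two partners; C9-C5 measures 2.60 Å (bond order 0.13), C3-C8 measures 2.48 Å (0.18).

Where does the transition state lie? The transition state is reached at 34% of the stretch of the path in which the bonds change. How high is it? The climb comes to a barrier of 7.3 kcal/mol above the complex of the two partners, in electronic energy at B3LYP-D3(BJ)/def2-SVP in the gas phase; a second level of theory gives a barrier of 8.4 kcal/mol above the complex of the two partners, in electronic energy at ωB97M-V/def2-TZVP//B3LYP-D3(BJ)/def2-SVP in the gas phase. How far have the bond changes come at this saddle point? Judged by how far the bond changes have come at the transition state, 24% on average (under 40% early, over 60% late), the transition state is early; the per cent of the stretch says where it lies on the way, which is another measure. The path runs in one stage. The shape of the transition state is s-cis: the carbonyl group on C5 has its oxygen on the same side of its bond to C5 as the double bond C5-C8.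

Beyond the transition state, C9-C5 and C3-C8 are read once more. 96% of the way along the stretch of the path in which the bonds change, the electronic energy at B3LYP-D3(BJ)/def2-SVP in the gas phase lies 50.6 kcal/mol below the complex of the two partners; C9-C5 measures 1.76 Å (bond order 0.87), C3-C8 measures 1.60 Å (0.97). The path goes on beyond the point at 96% of that stretch: the energy there is still 11.7 kcal/mol above the minimum at the product end of the path. The calculation finds a reaction energy that comes to -62.3 kcal/mol between the minima at the two ends of the path, in electronic energy at B3LYP-D3(BJ)/def2-SVP in the gas phase. For steps of this kind the more reliable ωB97M-V/def2-TZVP puts the reaction energy about 8 kcal/mol lower than B3LYP-D3(BJ)/def2-SVP does, which would make it about -70 kcal/mol for this step.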